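`C[C:9]1=[N+:3]([O-:1])CCC1.CC[C:8]#[C:7]C>>CC[C:8]1=[C:7](C)[O:1][N:3]2CCC[C@@:9]21C`

`C[C:9]1=[N+:3]([O-:1])CCC1.CS[C:8]#[C:7]C>>CS[C:8]1=[C:7](C)[O:1][N:3]2CCC[C@:9]21C`

Read from left to right, both reactions drawn here are of one class: each is a 1,3-dipolar cycloaddition of a nitrone to an alkyne.

Common to the ethyl member and the methylthio member is the nitrone, a five-membered ring of C9, N3 and three methylene carbons. C9 carries a methyl group and is doubly bonded to N3, which bears a formal positive charge; O1 sits on N3 and bears a formal negative charge. The partner in each member is an alkyne with the triple bond C8-C7, and C7 carries a methyl group in both. The bond changes are also shared. Two bonds form, C9-C8 and O1-C7, and no bond breaks. C9-N3 drops to a single bond, and C8-C7, triple in the alkyne, stands as a double bond in the product. The one group that is changed sits on C8, an atom that gains a bond: an ethyl group in the ethyl member, a methylthio group, joined through sulfur, in the methylthio member. Each product is a fused bicycle. A new five-membered ring of O1, N3, C9, C8 and C7 shares C9-N3 with the original ring, C9 is a saturated carbon holding its methyl group, and the ethyl or methylthio group stays on C8 of the new ring.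

Two barriers that lie 1.0 kcal/mol or less apart count as too close to call; the energies at both levels rest on the geometries optimised at B3LYP-D3(BJ)/def2-SVP; the kind of energy and the medium stay the same throughout: electronic energy, in the gas phase; the two barriers have the same kind of zero: the separated molecules. At B3LYP-D3(BJ)/def2-SVP one finds a barrier of 11.5 kcal/mol for the ethyl member and of 5.9 kcal/mol for the methylthio member: the two lie 5.6 kcal/mol apart, and the methylthio member has the lower barrier. The ethyl member comes to a barrier of 15.9 kcal/mol at ωB97M-V/def2-TZVP, the methylthio member to one of 10.5 kcal/mol, a gap of 5.4 kcal/mol with the methylthio member as the lower. The barriers move by +4.4 kcal/mol for the ethyl member and by +4.6 kcal/mol for the methylthio member between B3LYP-D3(BJ)/def2-SVP and ωB97M-V/def2-TZVP; the gap, the methylthio member's barrier less the ethyl member's, goes from -5.6 kcal/mol to -5.4 kcal/mol: a move of 0.2 kcal/mol. Across 430 counted pairs of 410 reactions in this class, a single barrier moves by a median of 4.8 kcal/mol, the gap of a pair by a median of 0.5 kcal/mol, signs left aside; eight of ten gaps stay within 0.9 kcal/mol; where the gap is called at B3LYP-D3(BJ)/def2-SVP, in 282 pairs, the order holds at ωB97M-V/def2-TZVP in 232, turns in 1 and is too close to call in 49; this pair is one of those counted. For a further pair of this class, the gap at ωB97M-V/def2-TZVP is estimated as the gap at B3LYP-D3(BJ)/def2-SVP, plus or minus 0.9 kcal/mol in eight cases of ten; against a gap's 0.5 kcal/mol, a barrier's own median move is 4.8 kcal/mol: twice as much or more; these numbers are on the change of level alone, not on how true either level is. This pair's own move of the gap, 0.2 kcal/mol, lies within the 0.9 kcal/mol that covers eight cases of ten; and the order stands: the lower barrier is the methylthio member's at B3LYP-D3(BJ)/def2-SVP and at ωB97M-V/def2-TZVP.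

How often such an estimate holds was counted on some computed cases of the class; for further cases it may hold less often.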